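`[CH2:7]=[N+:4]=[N-:3].c1ccc([C:9]#[CH:8])nc1>>c1ccc([C:9]2=[CH:8][N:3]=[N:4][CH2:7]2)nc1`

`CC[CH:7]=[N+:4]=[N-:3].c1ccc([C:9]#[CH:8])nc1>>CC[C@H:7]1[N:4]=[N:3][CH:8]=[C:9]1c1ccccn1`

One class holds both reactions shown: taken from left to right as drawn, either one is a 1,3-dipolar cycloaddition of a diazo compound to an alkyne.

A single change separates the two structures: where the hydrogen member has a hydrogen atom on C7, the ethyl member has an ethyl group. The left-hand side of each reaction holds two molecules. One is the diazo compound, in which C7 is doubly bonded to N4 and N4 to N3, with a formal positive charge on N4 and a formal negative charge on N3. The other is an alkyne: C9 is triply bonded to the terminal carbon C8 and attached to a pyridine ring at the ring carbon next to the ring nitrogen. The right-hand side of each reaction holds one molecule, with a five-membered ring of C7, N4, N3, C8 and C9. This ring has two bonds that the left-hand side lacks: C7-C9 and N3-C8. No bond is gone outright: C7-N4 drops to a single bond, C9-C8 is a double bond on the right-hand side, and the formal charges on N4 and N3 are gone. The group that differs sits on C7, an atom whose bonds change, on both sides. In the ethyl member's product, C7 is a ring carbon bearing the ethyl group and one hydrogen, and it is drawn as a stereocentre; in the hydrogen member's product, it bears two hydrogens.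

Only the level changes; the reaction energies stay electronic and in the gas phase; which member has the lower, that is the more negative, reaction energy is said only for differences above 1.0 kcal/mol; one definition serves both members: right-hand side less left-hand side, taken between the separate, relaxed molecules of the two sides; the four numbers rest on the structures optimised at B3LYP-D3(BJ)/def2-SVP.

Taken at B3LYP-D3(BJ)/def2-SVP, the reaction energy is -58.8 kcal/mol in the hydrogen member's case and -61.5 kcal/mol in the ethyl member's; the ethyl member's reaction energy is the lower of the two, by 2.7 kcal/mol.

The reaction energies at ωB97M-V/def2-TZVP are -60.0 kcal/mol (the hydrogen member) and -62.8 kcal/mol (the ethyl member): the ethyl member is lower in reaction energy by 2.8 kcal/mol.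

On paper, the ethyl member's reaction forwards and the hydrogen member's backwards add up to an exchange, whose energy is the ethyl member's reaction energy less the hydrogen member's.

The step from B3LYP-D3(BJ)/def2-SVP to ωB97M-V/def2-TZVP changes the reaction energy of the hydrogen member by -1.2 kcal/mol and that of the ethyl member by -1.3 kcal/mol: the difference goes from -2.7 kcal/mol to -2.8 kcal/mol, a change of 0.1 kcal/mol.

From 491 reactions of this class 566 pairs were formed and counted: the median shift of a reaction energy is 2.5 kcal/mol in size, the median change of a difference 0.5 kcal/mol; eight in ten differences change by 1.4 kcal/mol or less; ranking is possible at B3LYP-D3(BJ)/def2-SVP for 448 pairs: at ωB97M-V/def2-TZVP the ranking comes out the same in 405, opposite in 11, too close to call in 32; this pair was itself counted for the class.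

In the case of one more pair from this class, the difference at B3LYP-D3(BJ)/def2-SVP serves as the estimate at ωB97M-V/def2-TZVP, to within 1.4 kcal/mol eight times out of ten; of the 448 ranked pairs the ranking survives in 405; for a single reaction energy the median shift is 2.5 kcal/mol: at least twice a difference's 0.5 kcal/mol; the counts compare one setting with the other and give no verdict on either level.

The rule, applied to this pair, misses by 0.1 kcal/mol, within the 1.4 kcal/mol allowed; the ethyl member stays the lower member, at B3LYP-D3(BJ)/def2-SVP and at ωB97M-V/def2-TZVP.

How often such an estimate holds was counted on some computed cases of the class; for further cases it may hold less often.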